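`COc1ccc([S@:6](=[O:1])[S:3][CH3:4])cc1>>COc1ccc([S:6][OH:1])cc1.[S:3]=[CH2:4]`

`N#C[S@:6]([S:3][CH3:4])=[O:1]>>[CH2:4]=[S:3].N#C[S:6][OH:1]`

The pair shown is made of two reactions of a single class: from left to right as drawn, a syn elimination of a thiosulfinate over five centres, giving a thiocarbonyl compound and a sulfenic acid each time.

One swap separates the two reactants: the group on S6 is a 4-methoxyphenyl ring in the 4-methoxyphenyl member and a cyano group in the cyano member. Left-hand side, each member: one molecule, a thiosulfinate. S6 carries the varied group, a doubly bonded O1 and S3; S3 carries a methyl group, with C4 as its carbon and H4 as one of its hydrogens. Right-hand side, each member: two separate molecules. One is a sulfenic acid, with the varied group on S6, O1 on S6 and the former H4 on O1. The other is the thiocarbonyl compound, S3 double-bonded to the methylene end C4. Across the two sides, H4-O1 forms, and H4-C4 and S3-S6 break. C4-S3 is single on the left and double on the right; S6-O1 is double on the left and single on the right. The varied group sits directly on S6 on both sides, and S6 is an atom whose bonds change. In the 4-methoxyphenyl member a ring carbon is bonded to S6, with the methoxy group on the opposite ring carbon; in the cyano member the cyano carbon is bonded to S6.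

Right-hand side less left-hand side, taken between the separate, relaxed molecules of the two sides: that is either member's reaction energy; reactants and products keep the structures optimised at B3LYP-D3(BJ)/def2-SVP, at whichever level their energy is computed; the reaction energies compared are electronic ones, for the gas phase; reaction energies are ranked with their signs, the more negative being the lower, and not ranked at 1.0 kcal/mol or less apart.

The reaction energies at B3LYP-D3(BJ)/def2-SVP are 22.5 kcal/mol (the 4-methoxyphenyl member) and 10.8 kcal/mol (the cyano member): a difference of 11.7 kcal/mol, and the cyano member lies lower.

Taken at ωB97M-V/def2-TZVP, the reaction energy is 27.8 kcal/mol in the 4-methoxyphenyl member's case and 17.5 kcal/mol in the cyano member's; the difference comes to 10.3 kcal/mol, and the lower value belongs to the cyano member.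

The cyano member's reaction energy less the 4-methoxyphenyl member's equals the energy of an exchange on paper, in which the cyano member's reaction runs forwards and the 4-methoxyphenyl member's backwards.

Putting ωB97M-V/def2-TZVP in place of B3LYP-D3(BJ)/def2-SVP shifts the 4-methoxyphenyl member's reaction energy by +5.3 kcal/mol and the cyano member's by +6.7 kcal/mol; with its sign, the difference is -11.7 kcal/mol before and -10.3 kcal/mol after the change, 1.4 kcal/mol apart.

Within the class (64 counted pairs from 51 reactions), the median shift of a reaction energy is 5.1 kcal/mol in size, the median change of a difference 1.2 kcal/mol; eight in ten differences change by 2.0 kcal/mol or less; of 52 pairs with a lower member at B3LYP-D3(BJ)/def2-SVP, that member is still the lower at ωB97M-V/def2-TZVP in 40, the other one in none, and the call is too close in 12; this pair is part of that count.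

Given a further pair from this class, estimate the difference at ωB97M-V/def2-TZVP by the one at B3LYP-D3(BJ)/def2-SVP; eight times out of ten the two lie within 2.0 kcal/mol; in 40 of the 52 ranked pairs the lower member stays the same; for a single reaction energy the median shift is 5.1 kcal/mol, two times the difference's 1.2 kcal/mol or more; agreement between the two settings is counted; the accuracy of either level is a separate matter.

Carried over unchanged, this pair's difference would be off by 1.4 kcal/mol, within the 2.0 kcal/mol allowed; and the cyano member keeps the lower reaction energy from B3LYP-D3(BJ)/def2-SVP to ωB97M-V/def2-TZVP.

How often such an estimate holds was counted on some computed cases of the class; for further cases it may hold less often.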